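The question: how many numbers can stand for "the barrier" of one saddle point in the step below?

The step is `C=C[C:7]#[N+:9][O-:4].O=C(C(F)(F)F)[C:8]1=[CH:6]CCC1>>C=C[C:7]1=[N:9][O:4][C@@:8]2(C(=O)C(F)(F)F)CCC[C@@H:6]12`. C7 carries a vinyl group and is triple-bonded to N9, which bears the positive formal charge and holds O4 with the negative one. In the partner, C8 and C6 are the two ends of the ring double bond of a five-membered carbocycle. C8 carries a carbonyl group with a trifluoromethyl group on it, and C6 carries a hydrogen. C7-C6 and O4-C8 are the two bonds that form, C6-C8 drops to a single bond, and C7-N9 drops to a double bond. C7, N9, O4, C8 and C6 then make up a new five-membered ring.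

As drawn, from left to right, this step is a 1,3-dipolar cycloaddition of a nitrile oxide to an alkene.

In the optimised saddle point the reacting atoms form a ring of five atoms, and the carbonyl group on C8 is s-cis, with its oxygen on the same side of its bond to C8 as the double bond C6-C8.

Three questions remain open. From where is the barrier counted? What does each level of theory give on the same structures? How far does a continuum solvent move the number?

Unless something else is named, barriers are counted from the separated molecules and given in electronic energy, in the gas phase, at ωB97M-V/def2-TZVP//B3LYP-D3(BJ)/def2-SVP. On that convention the saddle point stands at a barrier of 10.0 kcal/mol at ωB97M-V/def2-TZVP//B3LYP-D3(BJ)/def2-SVP in the gas phase, in electronic energy, above the separated molecules.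

The two partners also form a complex, and this minimum at the reactant end of the path is a starting point of its own. From that minimum the climb to the saddle point is a barrier of 13.8 kcal/mol at ωB97M-V/def2-TZVP//B3LYP-D3(BJ)/def2-SVP in the gas phase, in electronic energy, above the complex of the two partners. The distance between the two zeros can also be read at the level of the geometries: counted from the complex of the two partners the barrier in electronic energy at B3LYP-D3(BJ)/def2-SVP in the gas phase is 6.0 kcal/mol higher than counted from the separated molecules. Keep basis-set superposition in mind: with a double-zeta basis, partners that sit close use each other's basis functions, so the complex and the saddle point both come out a few kcal/mol too low relative to the separated molecules.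

Now the structures stay fixed and only the method changes. One set of structures, the saddle point and the minima on both sides as optimised at B3LYP-D3(BJ)/def2-SVP, gives a barrier in electronic energy above the separated molecules in the gas phase of 4.2 kcal/mol at B3LYP-D3(BJ)/def2-SVP, 13.1 kcal/mol at M06-2X/def2-TZVP, 8.4 kcal/mol at PBE0-D3(BJ)/def2-TZVP, 10.4 kcal/mol at ωB97X-D/6-311+G(d,p) and 10.0 kcal/mol at ωB97M-V/def2-TZVP. Each of these levels also has its own shift. With B3LYP-D3(BJ)/def2-SVP as the reference, M06-2X/def2-TZVP//B3LYP-D3(BJ)/def2-SVP gives a barrier, counted from the separated molecules, that is 8.9 kcal/mol higher, in electronic energy in the gas phase. In the same way, with B3LYP-D3(BJ)/def2-SVP as the reference, PBE0-D3(BJ)/def2-TZVP//B3LYP-D3(BJ)/def2-SVP gives a barrier, counted from the separated molecules, that is 4.2 kcal/mol higher, in electronic energy in the gas phase. For the third level, with B3LYP-D3(BJ)/def2-SVP as the reference, ωB97X-D/6-311+G(d,p)//B3LYP-D3(BJ)/def2-SVP gives a barrier, counted from the separated molecules, that is 6.2 kcal/mol higher, in electronic energy in the gas phase.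

Last comes the surrounding medium, with two continuum models for each of two solvents. The barrier, counted from the separated molecules, moves by 0.5 kcal/mol on the way from the gas phase into a conductor-like polarizable continuum model of toluene, at B3LYP-D3(BJ)/def2-SVP, in electronic energy: the two values count as about the same. With the other model of that solvent, the barrier, counted from the separated molecules, rises by 1.9 kcal/mol on the way from the gas phase into the SMD (solvation model based on density) continuum model of toluene, at B3LYP-D3(BJ)/def2-SVP, in electronic energy. For the second solvent, the barrier, counted from the separated molecules, moves by 1.0 kcal/mol on the way from the gas phase into a conductor-like polarizable continuum model of acetonitrile, at B3LYP-D3(BJ)/def2-SVP, in electronic energy: the two values count as about the same. For the same solvent under the other model, the barrier, counted from the separated molecules, rises by 1.2 kcal/mol on the way from the gas phase into the SMD (solvation model based on density) continuum model of acetonitrile, at B3LYP-D3(BJ)/def2-SVP, in electronic energy.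

That leaves the place where the step leads. The step ends with a reaction energy of -44.2 kcal/mol at ωB97M-V/def2-TZVP//B3LYP-D3(BJ)/def2-SVP in the gas phase, in electronic energy, between the minima at the two ends of the path. The path also shows a reaction energy of -34.8 kcal/mol at B3LYP-D3(BJ)/def2-SVP in the gas phase, in electronic energy, between the minima at the two ends of the path.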